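What could the forecaster see? The structures, the bonds that change, the level and the medium. It saw the drawing and no number of the calculation. I start from the same drawing: `C[C@@H:7]1[CH:3]=[C:6](c2ccccc2Cl)[CH2:2][N:1]=[N:4]1>>C/[CH:7]=[CH:3]\[C:6](c1ccccc1Cl)=[CH2:2].[N:1]#[N:4]`.

The step drawn here, read from left to right, is a retro-Diels-Alder loss of dinitrogen from a 3,6-dihydropyridazine to a diene.

I read the drawing atom by atom. The reactant is a six-membered ring. It holds two nitrogens joined by a double bond and one carbon-carbon double bond. N1 is bonded to C2, and N4 is bonded to C7. C2 is a bare methylene. C7 carries a methyl group. C3 and C6 share the carbon-carbon double bond, and C6 carries the chlorophenyl ring.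

Now the changes. Two bonds break: C7-N4 and C2-N1. N1-N4 rises to a triple bond and leaves as dinitrogen. C7-C3 rises to a double bond. C6-C2 rises to a double bond. C3-C6 drops to a single bond. That leaves a diene with the aryl group on C6.

I retell the forecast before I touch a number. The forecaster reasoned that dinitrogen would be an extremely stable fragment and that the conjugated diene would add to the driving force. It concluded that the transition state should be early. The two carbon-nitrogen bonds should then be stretched moderately from their single-bond length. The forecaster expected the substituents to tell the two bonds apart. It reasoned that the methyl group should support the developing double bond at C7. It also reasoned that the forming C6-C2 double bond should gain conjugation with the aryl ring. The forecaster judged that direct substitution at the breaking carbon should weigh the heavier, and it expected C7-N4 to be the longer of the two. The forecaster argued that the gain of the triple bond should hold the barrier down, and it judged the barrier for a ring with nothing strongly donating or withdrawing on it.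

Now I turn to the calculation, and I take the energy of the step. The level is ωB97M-V/def2-TZVP//B3LYP-D3(BJ)/def2-SVP in the gas phase and the energies are given in electronic energy, unless something else is named; a barrier is counted from the reactant at its lowest located minimum. The balance of the whole step comes out as a reaction energy in electronic energy between the separate, relaxed molecules of the two sides at ωB97M-V/def2-TZVP//B3LYP-D3(BJ)/def2-SVP in the gas phase that comes to -32.7 kcal/mol. How high is the climb? The calculation arrives at a 19.0 kcal/mol barrier in electronic energy above the reactant at its lowest located minimum at ωB97M-V/def2-TZVP//B3LYP-D3(BJ)/def2-SVP in the gas phase. The blind forecast of 27.0 kcal/mol for the barrier in electronic energy above the reactant at its lowest located minimum at ωB97M-V/def2-TZVP//B3LYP-D3(BJ)/def2-SVP in the gas phase lies 8.0 kcal/mol over the calculated value.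

Next comes the geometry. The saddle point has a single imaginary frequency of 549i cm-1. I take the methyl side now. The path opens with C7-N4 measuring 1.50 Å at the reactant end of the path and comes to C7-N4 measuring 1.88 Å at the transition state. The forecast of 2.12 Å for C7-N4 is 0.24 Å longer than the calculated value.

I move to the methylene side. Here I read C2-N1 measuring 1.49 Å at the reactant end of the path, then C2-N1 measuring 1.83 Å at the transition state. The forecast of 2.02 Å for C2-N1 is 0.19 Å longer than the calculated value. C2-N1 at the transition state, 1.83 Å, is shorter than C7-N4, 1.88 Å.

How far have the bonds come? Bond orders are Wiberg bond orders in the IAO basis and charges are IAO charges, at B3LYP-D3(BJ)/def2-SVP. The two breaking bonds show a bond order of 0.54 for C7-N4 at the transition state and a bond order of 0.59 for C2-N1. Within the carbon chain I find a bond order of 1.28 for C7-C3, a bond order of 1.25 for C6-C2 and a bond order of 1.52 for C3-C6. The nitrogen pair stands at a bond order of 2.37 for N1-N4.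

I check the atoms as well. N1 carries -0.10 e on N1 at the reactant end of the path and -0.07 e on N1 at the transition state. N4 carries -0.10 e on N4 at the reactant end of the path and -0.07 e on N4 at the transition state. On the carbons I read -0.04 e on C7 at the reactant end of the path and -0.06 e on C7 at the transition state. The methylene carbon has -0.18 e on C2 at the reactant end of the path and -0.22 e on C2 at the transition state.

What about the timing? The path runs in one stage. Along the path C7-N4 and C2-N1 change together. Of the stretching of the two breaking bonds in the imaginary mode, C7-N4 makes up 51%. Of the stretching of the two breaking bonds in the imaginary mode, C2-N1 makes up 49%. The structure has a synchronicity of 0.96 at the transition state. C7-N4 and C2-N1 are about equally far along at the transition state.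

I finish with progress along the path. C7-N4 has made 43% of its change in bond order at the transition state. C2-N1 has made 40% of its change in bond order. On average the two breaking bonds stand at 41% of their change in bond order. On the position of the saddle point, the blind forecast that the transition state would be early does not hold: this is a central transition state.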